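What can be said about this barrier before anything is computed for this molecule? Start from the drawings. The reactant is `C[C:8](=O)[NH:3]O[C:9](N)=[O:1]`, an open chain. N3 carries the acetyl carbon C8 on one side and an oxygen on the other, and that oxygen leads on to C9, which holds an amino group and the doubly bonded O1. The product is `C[C:8](=O)[O:1][C@:9]1(N)O[NH:3]1`. Here N3 is tied to C9, so a three-membered ring of C9, the bridging oxygen and N3 has closed. The acetyl group has left nitrogen and now hangs on O1.

Bond by bond: N3-C9 forms, C8-O1 forms, N3-C8 breaks. C9-O1 drops to a single bond. The reacting atoms N3, C9, O1 and C8 make a ring of four atoms at the transition state. In short, an acetyl shift from N3 to O1 that goes along with ring closure.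

Is there a set of related reactions to lean on?

What makes these reactions one class: N3-C9 and C8-O1 form, N3-C8 breaks, and C9-O1 changes its bond order; one reactant molecule; the RGD1 data set, computed anew at B3LYP-D3(BJ)/def2-SVP. Nothing else is shared by rule. The numbers of the class are counted over the 33 reactions of this class from the RGD1 data set that we have computed anew, each with a path of our own that joins its two ends.

Before energies, the convention for these notes: unless something else is named, an energy here is an electronic energy at ωB97M-V/def2-TZVP on geometries from B3LYP-D3(BJ)/def2-SVP in the gas phase, and a barrier is counted from the minimum at the reactant end of the path. The anchor is then a median barrier of the class of 67.8 kcal/mol in electronic energy above the minimum at the reactant end of the path. That number is a median, and it is not this reaction's barrier.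

How good is the card when it is turned on this molecule? Here the class card's estimate of 67.7 kcal/mol for the barrier in electronic energy above the minimum at the reactant end of the path at ωB97M-V/def2-TZVP//B3LYP-D3(BJ)/def2-SVP in the gas phase, made without this reaction, came out 4.5 kcal/mol too low. For scale, the same procedure run over the set comes with a mean absolute error of 6.2 kcal/mol for the card's own estimate of the barrier in electronic energy (the median of the other members), each member left out in turn.

Now the molecule's own numbers. The path through the four-atom ring has a barrier of 72.2 kcal/mol in electronic energy above the minimum at the reactant end of the path at ωB97M-V/def2-TZVP//B3LYP-D3(BJ)/def2-SVP in the gas phase. The ring product lies at a reaction energy of 39.8 kcal/mol in electronic energy between the minima at the two ends of the path at ωB97M-V/def2-TZVP//B3LYP-D3(BJ)/def2-SVP in the gas phase.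

Where on the path does the saddle point sit, and which bonds have moved how far? A note on the yardstick: the bond orders are of Wiberg's kind, in the IAO basis, at B3LYP-D3(BJ)/def2-SVP. By that yardstick, this is a central transition state. For the two new bonds, at the transition state, C8-O1 is less advanced than N3-C9. For the acetyl hand-over itself, N3-C8 is further along than C8-O1 at the transition state.

Lengths to finish. What does the set look like at its saddle points? The ring-closing bond has a median N3-C9 length of 1.49 Å at the transition states of the class and a 90th-percentile N3-C9 length of 1.60 Å. The bond from acetyl carbon to oxygen has a median C8-O1 length of 1.81 Å and a 10th-percentile C8-O1 length of 1.60 Å. The bond being given up has a 90th-percentile N3-C8 length of 1.91 Å.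

How do the card's length estimates do for this molecule? For the ring closure, the class card's estimate of 1.49 Å for N3-C9 at the transition state, made without this reaction, came out exactly right. For the arriving acetyl, the class card's estimate of 1.81 Å for C8-O1 at the transition state, made without this reaction, came out 0.10 Å too short. For the departing one, the class card's estimate of 1.72 Å for N3-C8 at the transition state, made without this reaction, came out 0.08 Å too short. The optimised saddle point itself has 1.49 Å for N3-C9 and 1.91 Å for C8-O1 and 1.80 Å for N3-C8 at the transition state.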